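The structures as drawn, `O=C(CC1(CCCC1)[CH2:7])NCc1ccc(cc1Cl)Cl.O=C([CH:1]=[CH2:3])OC>>O(C(=O)[CH:1][CH2:3][CH2:7]C1(CCCC1)CC(NCc1c(cc(Cl)cc1)Cl)=O)C`, place distinct groups beside the reacting atoms. C7 is a radical methylene carbon on a quaternary carbon of a cyclopentane ring. That ring carbon also bears the side arm, a methylene joined to the carbonyl of an amide whose nitrogen carries the dichlorobenzyl group. In the methyl acrylate, C3 is the terminal methylene of the alkene and C1 carries the ester group. C7-C3 forms, and C3-C1 falls to a single bond.

As drawn, the step is an attack of a carbon radical on an alkene with an acceptor group.

From the structures one would expect a strongly exothermic addition, with a primary radical replaced by one stabilised at C1 by the ester group. The forecaster reasoned that the nucleophilic radical at C7 would suit the acceptor orbital of the acrylate, and that this polar match would lower the barrier. It thought that the quaternary centre next to C7 would cost a little. The forecaster assumed that the dichlorobenzyl amide arm would bind the two partners together, and that loosening this contact would add to the barrier. The forecaster concluded that the transition state should be early, with a stretched C7-C3 bond. Exothermicity and polar assistance were expected to stretch it slightly further.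

The optimised transition state has C7-C3 at 2.31 Å at the saddle and a C3-C1 distance of 1.35 Å at the transition state. The guess of 2.30 Å for C7-C3 is 0.01 Å shorter than the calculated value. On the alkene side, the computation shows C3-C1 of length 1.33 Å at the reactant end and a C3-C1 distance of 1.48 Å at the product end. The new bond comes to a C7-C3 distance of 1.55 Å at the end of the path.

Energies come next. The source of both energies and geometries is a neural network potential named OrbMol v2. Counting starts at the complex of both partners, in gas-phase electronic energy. The step carries a 5.6 kcal/mol barrier. The blind guess of 7.5 kcal/mol for the barrier lies 1.9 kcal/mol over the calculated value. For the balance of the whole step, the computation shows a reaction energy that comes to -25.6 kcal/mol between the minima at either end. The start is one located arrangement of the partners, in one conformer, which need not be the lowest. The potential aims to copy ωB97M-V with def2-TZVPD.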